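Start with what sits on the reacting atoms in `C[C:8]#[N+:4][O-:5].C1C[C:2](=[O:3])C1>>C[C:8]1=[N:4][O:5][C:2]2(CCC2)[O:3]1`: a methyl group on C8 of one molecule, and two ring methylene groups on C2 of the other. As drawn, from left to right, this step is a 1,3-dipolar cycloaddition of a nitrile oxide to a carbonyl group.

The molecule on the left, `C[C:8]#[N+:4][O-:5]`, is acetonitrile oxide. Its chain runs from the methyl group to C8, then to N4, then to O5. C8 is drawn with a triple bond to N4 and carries no hydrogen. N4 carries a formal plus charge and O5 a formal minus charge, and neither bears any other group. The partner, `[O:3]=[C:2]1CCC1`, is cyclobutanone: a four-membered ring made of C2 and three methylene groups, with O3 double-bonded to C2 outside the ring. C2 also carries no hydrogen. Two of the methylene groups flank C2, and the third stands across the ring from it.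

Two bonds form, C8-O3 and O5-C2. The carbon end of the chain thus joins the carbonyl oxygen, and the oxygen end joins the carbonyl carbon. O3-C2 drops to a single bond. C8-N4, a triple bond in the drawn reactant, is a double bond in the drawn product, and N4-O5 is drawn single on both sides. At the saddle point, the reacting atoms form a ring of five atoms.

The product, `C[C:8]1=[N:4][O:5][C:2]2(CCC2)[O:3]1`, has a new ring running through C8, N4, O5, C2 and O3, and it carries no formal charges. C2 now bears two oxygens and is the spiro atom shared with the cyclobutane ring, while C8 keeps its methyl group.

Gas phase, electronic energies, barriers from the separated molecules; the geometries come from B3LYP-D3(BJ)/def2-SVP. -3.3 kcal/mol: by so much this step's barrier moves from M06-2X/def2-TZVP, 15.4 kcal/mol, to ωB97M-V/def2-TZVP, 12.1 kcal/mol. The 42 steps of its class computed alike show -3.3 kcal/mol in the median for that change, eight of ten between -3.6 kcal/mol and -2.8 kcal/mol: this step lies inside that span. For a next step of this class computed alike: add the class's median to the barrier at M06-2X/def2-TZVP and allow for 0.5 kcal/mol: in eight of ten or more of these steps the sum lay that near the barrier at ωB97M-V/def2-TZVP. For this step too the sum came within the allowance: 12.1 kcal/mol, 0.0 kcal/mol from its barrier at ωB97M-V/def2-TZVP; taken as it is, the barrier at M06-2X/def2-TZVP misses that at ωB97M-V/def2-TZVP by 3.3 kcal/mol; this step is itself among the 42 steps counted.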